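If all I have are the two structures, how do I reach a barrier and a picture of the transition state for this step, and how close do I get?

Start with what the forecaster could see, and what not. It could see the structures, the bonds that change, the level and the medium; it could see no number of the calculation. The step as drawn is `CCC[CH2:1][OH:5].C[C@H](C(F)F)[CH:8]=[O:4]>>CCC[CH:1]=[O:5].C[C@H](C(F)F)[CH2:8][OH:4]`.

As drawn, from left to right, this step is an uncatalysed transfer of two hydrogens from an alcohol to a carbonyl group.

Partner A is `CCC[CH2:1][OH:5]`, which bears C1, H5, H1 and O5, and partner B is `C[C@@H]([CH:8]=[O:4])C(F)F`, which bears O4 and C8.

Read the drawing slowly. H1 sits on C1 and H5 sits on O5 in partner A, while C8 and O4 form the carbonyl group of partner B. The carbon next to C8 bears a methyl group and a difluoromethyl group. On the product side the former H1 is bonded to C8 and the former H5 to O4, the C8-O4 double bond has become a single bond, and C1 and O5 form the new carbonyl group. So the H1-C1 and O5-H5 bonds break, and H1-C8 and H5-O4 form.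

Now follow the forecaster's thinking. The forecaster pictured both hydrogens moving at once through one cyclic arrangement of C1, H1, C8, O4, H5 and O5. It reasoned that no metal or acid helped to organise that ring, and it expected the two hydrogens to carry the whole charge reorganisation at once. The forecaster argued that this burden raised the barrier. The forecaster thought the two fluorines pulled electron density from the carbonyl and made C8 a better acceptor, which should lower the barrier somewhat. The forecaster reasoned that the exchange was close to thermoneutral and that the hydrogens moved in concert, so the transition state should sit near the middle of the path. It expected the proton transfer between the oxygens to be the easier motion, and it expected H5 to stand roughly midway between them. The breaking O5-H5 bond should be a little shorter than the forming H5-O4 bond.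

Now the energies. Energies are given in electronic energy at ωB97M-V/def2-TZVP//B3LYP-D3(BJ)/def2-SVP in the gas phase and a barrier is counted from the complex of the two partners, unless something else is named.

How high is the climb?

One set of structures, the saddle point and the minima on both sides as optimised at B3LYP-D3(BJ)/def2-SVP, gives a barrier in electronic energy above the complex of the two partners in the gas phase of 24.5 kcal/mol at B3LYP-D3(BJ)/def2-SVP, 27.5 kcal/mol at B3LYP-D3(BJ)/6-31G(d), 28.3 kcal/mol at M06-2X/def2-TZVP, 23.0 kcal/mol at PBE0-D3(BJ)/def2-TZVP and 30.2 kcal/mol at ωB97M-V/def2-TZVP.

The blind forecast of 37.0 kcal/mol for the barrier in electronic energy above the complex of the two partners at ωB97M-V/def2-TZVP//B3LYP-D3(BJ)/def2-SVP in the gas phase proved 6.8 kcal/mol too high.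

Over the whole exchange the calculation gives a reaction energy of -5.8 kcal/mol at ωB97M-V/def2-TZVP//B3LYP-D3(BJ)/def2-SVP in the gas phase, in electronic energy, between the minima at the two ends of the path. At this level and between these minima, the exchange is more downhill than the forecaster's guess of close to thermoneutral.

Each partner pays to reach its shape at the saddle point, and the electronic distortion energy of partner A at B3LYP-D3(BJ)/def2-SVP in the gas phase, 43.4 kcal/mol, is larger than that of partner B, 15.7 kcal/mol. Set beside that is an electronic interaction energy of -43.4 kcal/mol between the two distorted partners at the transition state at B3LYP-D3(BJ)/def2-SVP in the gas phase.

For charges and bonds we need one convention: the charges are IAO charges and the bond orders are of Wiberg's kind, in the IAO basis, at B3LYP-D3(BJ)/def2-SVP. On charge, partner A has given up 0.25 e of charge at the transition state, and partner B has taken up 0.25 e of charge at the transition state.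

Now look at the saddle point itself. The path runs in one stage, through a structure with a single imaginary frequency of 1445i cm-1.

Take the oxygen side, beginning with the hydroxyl group of partner A. The optimised structures have an O5-H5 distance of 0.97 Å at the reactant end of the path and an O5-H5 distance of 1.15 Å at the transition state.

The forecast of 1.18 Å for O5-H5 proved 0.03 Å too long, which counts as a hit.

The oxygen that receives H5 comes next, with an H5-O4 distance of 0.98 Å at the product end of the path and an H5-O4 distance of 1.24 Å at the transition state.

The forecast of 1.22 Å for H5-O4 proved 0.02 Å too short, which counts as a hit.

On the carbon side the saddle point has an H1-C1 distance of 1.36 Å and an H1-C8 distance of 1.33 Å.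

How far have the bonds come? H1-C1 and H1-C8 are about equally far along at the transition state, and at the transition state, O5-H5 and H5-O4 are about equally far along. The four forming and breaking bonds have made 49% of their change in bond order on average at the transition state, and the structure has a synchronicity of 0.96 at the transition state.

The blind forecast that the transition state would be central holds: the transition state is central.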